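`CCO[C:5]1=[C:6](C)[CH2:1][S:2](=O)(=O)[CH2:9]1>>CCO[C:5]([C:6](C)=[CH2:1])=[CH2:9].O=[S:2]=O`

`CO[C:5]1=[C:6](C)[CH2:1][S:2](=O)(=O)[CH2:9]1>>CO[C:5]([C:6](C)=[CH2:1])=[CH2:9].O=[S:2]=O`

The pair shown is made of two reactions of a single class: from left to right as drawn, a cheletropic loss of sulfur dioxide from a 3-sulfolene to a diene each time.

The single change between the two structures is the group on C5: an ethoxy group in the ethoxy member, a methoxy group in the methoxy member. The oxygen on C5 bears a chain of two carbons in the ethoxy member and one carbon in the methoxy member. On the left-hand side of each reaction stands one molecule, a five-membered ring made of C1, S2, C9, C5 and C6, with two oxygen atoms on S2 and a double bond between C5 and C6. On the right-hand side stand two molecules: an open-chain diene that carries the group, and sulfur dioxide, made of S2 and its two oxygen atoms. The drawn changes are the same for both members. Two bonds break, C1-S2 and C9-S2, and the ring is gone. C1-C6 rises to a double bond, C5-C9 rises to a double bond, and C6-C5 drops to a single bond. The changed group stands on C5 on both sides, so it sits on an atom whose bonds change. On the left-hand side, C5 is bonded to C9, one of the two carbons bonded to S2. On the right-hand side, C5 is the diene carbon between C6 and C9.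

The reaction energies compared are electronic ones, from the single level B3LYP-D3(BJ)/def2-SVP; structures are not part of the comparison: reactants and products are the gas-phase ones in both media; reaction energies are ranked with their signs, the more negative being the lower, and not ranked at 1.0 kcal/mol or less apart; for both members the reaction energy is taken between the separate, relaxed molecules of the two sides, right-hand side less left-hand side.

In the gas phase, 6.6 kcal/mol is computed as the reaction energy of the ethoxy member, 5.0 kcal/mol as that of the methoxy member; the difference comes to 1.6 kcal/mol, and the lower value belongs to the methoxy member.

In a conductor-like polarizable continuum model of acetonitrile the ethoxy member shows a reaction energy of 9.9 kcal/mol, the methoxy member one of 8.5 kcal/mol: the methoxy member is lower in reaction energy by 1.4 kcal/mol.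

Run the methoxy member's reaction forwards and the ethoxy member's backwards, on paper: the energy of that exchange is the methoxy member's reaction energy less the ethoxy member's.

As the medium changes, the ethoxy member's reaction energy shifts by +3.3 kcal/mol, the methoxy member's by +3.5 kcal/mol; that takes the difference from -1.6 kcal/mol to -1.4 kcal/mol: a change of 0.2 kcal/mol.

Within the class (365 counted pairs from 285 reactions), signs aside, the median is 3.2 kcal/mol for a reaction energy's shift and 0.5 kcal/mol for a difference's change, and 0.9 kcal/mol bounds the change in eight pairs out of ten; of 269 pairs with a lower member in the gas phase, that member is still the lower in the conductor-like model of acetonitrile in 258, the other one in none, and the call is too close in 11; that count includes this pair.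

Given a further pair from this class, the difference in the conductor-like model of acetonitrile can be put equal to the one in the gas phase, a rule that is off by 0.9 kcal/mol or less eight times out of ten; of the 269 ranked pairs the ranking survives in 258; for a single reaction energy the median shift is 3.2 kcal/mol, two times the difference's 0.5 kcal/mol or more; whether the continuum model is right in itself, these counts do not say.

The rule, applied to this pair, misses by 0.2 kcal/mol, within the 0.9 kcal/mol allowed; the methoxy member stays the lower member, in the gas phase and in the conductor-like model of acetonitrile.

How often such an estimate holds was counted on some computed cases of the class; for further cases it may hold less often.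

The def2-SVP basis is too small for the bonds of oxidised sulfur. On the same geometries the more reliable ωB97M-V/def2-TZVP gives gas-phase reaction energies of +15.1 kcal/mol for the ethoxy member and +14.5 kcal/mol for the methoxy member. By those values the two reaction energies are too close to rank. In acetonitrile, by the same solvent shifts as above, they become +18.4 kcal/mol for the ethoxy member and +18.0 kcal/mol for the methoxy member, so there the two reaction energies are too close to rank.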